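The bonds to be made in `Fc1ccc([N:1]=[N+:7]=[N-:2])cc1.C[C:4]#[C:9]C=O>>C[c:4]1[n:1](-c2ccc(F)cc2)[n:7][n:2][c:9]1C=O` are N1-C4 and N2-C9; the bonds that stay but change their order are N1-N7, N7-N2 and C4-C9. Two bonds form, and none breaks. The nitrogen chain of `[N-:2]=[N+:7]=[N:1]c1ccc(F)cc1` runs N1, N7, N2: N1 carries the fluorophenyl ring, N7 bears the formal positive charge, and N2, the terminal atom, bears the formal negative charge. In `C[C:4]#[C:9]C=O` the triple bond joins C4, which carries the methyl group, to C9, which carries the formyl group. Each end of the nitrogen chain meets one carbon of that triple bond: N1 pairs with C4, and N2 pairs with C9. The central atom N7 keeps its two neighbours, N1 and N2, and takes on no new partner. N1 ends up with three neighbours: the fluorophenyl ring, N7 and C4. N2, with a single neighbour in the reactant, ends up with two, N7 and C9. Three nitrogen atoms and two carbon atoms make up the ring of `C[c:4]1[c:9](C=O)[n:2][n:7][n:1]1-c1ccc(F)cc1`, which is drawn as a five-membered ring running N1, N7, N2, C9, C4 and back to N1. The product as drawn carries no formal charges. Its methyl group stands on the ring carbon next to the nitrogen that bears the fluorophenyl ring, and its formyl group stands on the ring carbon next to N2. The fluorine atom, the methyl group and the carbon-oxygen double bond of the formyl group are spectators, with the same connections on both sides of the arrow. At the saddle point the reacting atoms form a ring of five atoms: N1, N7, N2, C9 and C4. How high is that saddle point?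

Energies are electronic, at B3LYP-D3(BJ)/def2-SVP; the barrier is counted from the complex of the two partners; each number in a solvent rests on single points at the gas-phase geometries and is set against the gas phase; 0.5 kcal/mol or less counts as about the same. The calculation finds a barrier of 20.3 kcal/mol in the gas phase for this step. For acetonitrile, the conductor-like model raises the barrier by 0.1 kcal/mol; SMD lowers it by 0.5 kcal/mol: both count as about the same as in the gas phase. For toluene, the conductor-like model raises the barrier by 0.1 kcal/mol; SMD lowers it by 0.8 kcal/mol: the first counts as about the same as in the gas phase. In the conductor-like model the barrier comes out about the same in acetonitrile and in toluene: 0.0 kcal/mol apart. The charges are IAO charges. The labelled atoms are N1, N7 and N2 of the nitrogen chain and C4 and C9 of the triple bond; at them N1-C4 and N2-C9 form, while N1-N7, N7-N2 and C4-C9 decrease in order. At the transition state the labelled atoms bear 0.25 e less charge, signs aside, than at the reactant end of the path. Of every 100 steps computed alike whose labelled atoms bear over 0.10 e less charge, signs aside, at the transition state, acetonitrile in the conductor-like model lowers the barrier in 31, leaves it about the same in 35 and raises it in 34: this step is one of the 35 with about the same barrier; in SMD acetonitrile leaves this step's barrier about the same.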